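`CC(=O)/[CH:7]=[CH:9]/[CH:8]=[CH2:1].FC[CH:3]=[O:2]>>CC(=O)[C@@H:7]1[CH:9]=[CH:8][CH2:1][O:2][C@H:3]1CF`

`[CH2:7]=[CH:9][CH:8]=[CH2:1].FC[CH:3]=[O:2]>>FC[C@@H:3]1[CH2:7][CH:9]=[CH:8][CH2:1][O:2]1`

The pair shown is made of two reactions of a single class: each time, from left to right as drawn, a hetero-Diels-Alder reaction of a diene with a heterodienophile.

The single change between the two structures is the group on C7: an acetyl group in the acetyl member, a hydrogen in the hydrogen member. On the left-hand side of each reaction stand two molecules. One is an open chain of four carbons, C1, C8, C9 and C7, with double bonds C8-C1 and C7-C9; in the hydrogen member this chain is butadiene, and in the acetyl member it carries the acetyl group at its C7 end. The other, in both members, is fluoroacetaldehyde, whose aldehyde carbon C3 is double-bonded to O2. On the right-hand side stands one molecule, with a ring of six atoms: C7, C9, C8, C1, O2 and C3. C7-C3 and C1-O2 form as new bonds. C7-C9, C8-C1 and C3-O2 each drop to a single bond, and C9-C8 rises to a double bond. The changed group sits directly on C7, an atom of the new bond C7-C3. In the acetyl member's ring it stands on the carbon next to C3, which bears the fluoromethyl group; in the hydrogen member's ring C7 is a methylene carbon.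

Reaction energies are ranked with their signs, the more negative being the lower, and not ranked at 1.0 kcal/mol or less apart; either member's reaction energy is a difference between the separate, relaxed molecules of the two sides: right-hand side less left-hand side; the four reaction energies are electronic energies, computed for the gas phase; reactants and products keep the structures optimised at B3LYP-D3(BJ)/def2-SVP, at whichever level their energy is computed.

At B3LYP/def2-SVP the acetyl member shows a reaction energy of -18.0 kcal/mol, the hydrogen member one of -24.7 kcal/mol, so that the hydrogen member lies 6.7 kcal/mol lower.

The acetyl member's reaction energy at B3LYP-D3(BJ)/def2-SVP amounts to -25.5 kcal/mol, the hydrogen member's to -30.0 kcal/mol: the hydrogen member is lower in reaction energy by 4.5 kcal/mol.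

The difference, the hydrogen member's reaction energy less the acetyl member's, is what a formal exchange would cost or give: the hydrogen member's reaction forwards together with the acetyl member's backwards.

From B3LYP/def2-SVP to B3LYP-D3(BJ)/def2-SVP, -7.5 kcal/mol is the shift of the acetyl member's reaction energy and -5.3 kcal/mol that of the hydrogen member's: the difference goes from -6.7 kcal/mol to -4.5 kcal/mol, a change of 2.2 kcal/mol.

Within the class (1,499 counted pairs from 1,358 reactions), 0.4 kcal/mol is the median size of a difference's change, 6.8 kcal/mol that of a reaction energy's shift; in eight pairs out of ten the change is 1.3 kcal/mol or less; a lower member is named at B3LYP/def2-SVP in 1,148 pairs; at B3LYP-D3(BJ)/def2-SVP that member stays lower in 1,013, gives way in 6, and the call is too close in 129; this pair was itself counted for the class.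

Looking ahead to the next pair of this class, the difference at B3LYP-D3(BJ)/def2-SVP can be put equal to the one at B3LYP/def2-SVP, a rule that is off by 1.3 kcal/mol or less eight times out of ten; the lower member stays the lower in 1,013 of 1,148 pairs that can be ranked; for a single reaction energy the median shift is 6.8 kcal/mol: at least twice a difference's 0.4 kcal/mol; the 1.3 kcal/mol reflects how the differences scatter, not how accurate either level is.

The rule, applied to this pair, misses by 2.2 kcal/mol, outside the 1.3 kcal/mol allowed; the ranking is the same both times: the hydrogen member lies lower at B3LYP/def2-SVP and at B3LYP-D3(BJ)/def2-SVP.

How often such an estimate holds was counted on some computed cases of the class; for further cases it may hold less often.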